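The forecaster could see the drawn structures, the list of bonds that change, and the method to be used. It could not see any energy, any length, or any other number from the calculation itself.

The starting material is `[H]/N=C(\N)CC(N)=O`, with labels `[H]/N=[C:2](\N)[CH2:6][C:3](=[O:8])[NH2:4]`. A methylene carbon, C6, links two carbons. One is C2, which carries an imine nitrogen and an amino group. The other is C3, the carbonyl carbon, which carries O8 and the amide nitrogen N4. The products are `[CH2:6]=[C:3]=[O:8]` and `N=[C:2](N)[NH2:4]`. To get there, C2-N4 forms, C6-C2 breaks and C3-N4 breaks. The amino group therefore moves from one carbon to the other while the chain is cleaved. The four reacting atoms C2, C6, C3 and N4 make up a ring of four atoms at the transition state.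

The forecaster reasoned that a four-membered cyclic arrangement with two single bonds breaking and one forming would be geometrically awkward. It thought that the two fragments would be a costly pair next to the closed-shell amide, and it expected the barrier to be set accordingly. The forecaster argued that the carbon on the amidine side should accept the incoming nitrogen readily. It reasoned that the carbonyl group would steady the negative charge building on C6 as the chain breaks. The forecaster judged that the nitrogen would let go of C3 only once its new bond to C2 was far along, so it expected a late transition state. For the same reason it expected the new C2-N4 contact to be fairly well made and C6-C2 to be stretched well past an ordinary single bond.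

Now to the geometry that the calculation gives for the molecule. The starting structure has C6-C2 measuring 1.52 Å at the reactant end of the path and C3-N4 measuring 1.35 Å. The saddle point shows 1.84 Å for C2-N4 and 2.09 Å for C6-C2 and 1.50 Å for C3-N4 at the transition state. The new bond ends up with C2-N4 measuring 1.39 Å at the product end of the path. The saddle point has a single imaginary frequency of 573i cm-1, and of the stretching of the three forming and breaking bonds in the imaginary mode, C2-N4 makes up 63%.

How far has each bond gone at that point? A word on definitions: charges are IAO charges and bond orders are Wiberg bond orders in the IAO basis, at B3LYP-D3(BJ)/def2-SVP. The calculation gives a C2-N4 bond order of 0.48 at the transition state and a C6-C2 bond order of 0.40. For the two breaking bonds, the bond order of C3-N4 at the transition state, 0.86, is larger than that of C6-C2, 0.40. In terms of progress, C6-C2 stands at 59% of its change in bond order at the transition state, while C3-N4 stands at 33% of its change in bond order. Over the whole set, the three forming and breaking bonds have made 45% of their change in bond order on average. As for the course of events, along the path the bonds change in one stage, and along the path C6-C2 changes before C3-N4.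

The charge on the methylene carbon is the next thing to look at. The calculation puts -0.32 e on C6 at the reactant end of the path and -0.48 e on C6 at the transition state.

What does the climb cost? For the energies, the level is ωB97M-V/def2-TZVP//B3LYP-D3(BJ)/def2-SVP in the gas phase and the energies are given in electronic energy, unless something else is named; a barrier is counted from the minimum at the reactant end of the path. The calculation gives an 87.4 kcal/mol barrier in electronic energy above the minimum at the reactant end of the path at ωB97M-V/def2-TZVP//B3LYP-D3(BJ)/def2-SVP in the gas phase. The other methods can be set beside it: on this one geometry the barrier in electronic energy above the minimum at the reactant end of the path in the gas phase comes to 86.1 kcal/mol at B3LYP-D3(BJ)/def2-SVP, 86.7 kcal/mol at M06-2X/def2-TZVP and 87.4 kcal/mol at ωB97M-V/def2-TZVP. The step as a whole comes with a reaction energy of 32.7 kcal/mol in electronic energy between the minima at the two ends of the path at ωB97M-V/def2-TZVP//B3LYP-D3(BJ)/def2-SVP in the gas phase.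

That leaves the four items of the forecast, one at a time. On the barrier: the blind forecast of 57.0 kcal/mol for the barrier in electronic energy above the minimum at the reactant end of the path at ωB97M-V/def2-TZVP//B3LYP-D3(BJ)/def2-SVP in the gas phase came out 30.4 kcal/mol too low. On the place of the saddle point along the path: the blind forecast that the transition state would be late does not hold: the saddle point is central. On the forming bond: the blind forecast of 1.75 Å for C2-N4 at the transition state came out 0.09 Å too short, which counts as a hit. On the carbon-carbon bond: the forecast of 2.05 Å for C6-C2 came out 0.04 Å too short, which counts as a hit.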